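The bonds to settle in `CC[C:4](C(=O)OC)=[N+:6]=[N-:8].C[C:5]#[C:1]Br>>CC[C@:4]1(C(=O)OC)[N:6]=[N:8][C:1](Br)=[C:5]1C` are C4-C5 and N8-C1: two bonds form and none breaks outright. The rest of the job is bookkeeping on bonds already there. C4-N6 is a double bond in the diazo compound and drops to a single bond in the product. C5-C1 is the triple bond of the bromoalkyne and drops to a double bond. Now read the reacting ends of each partner off the drawing. The diazo compound offers C4, which carries the ethyl group and the ester group, and the terminal nitrogen N8. The alkyne offers C5, which carries the methyl group, and C1, which carries the bromine. C4 joins C5 and N8 joins C1, so the bromine ends up on the ring carbon next to nitrogen, and the methyl group ends up on the ring carbon next to C4. The drawn product is a ring of five atoms, running C4, N6, N8, C1, C5 and back to C4. N6 and N8 stay joined, and the plus on N6 and the minus on N8 of the starting drawing are gone. C4 now holds four different groups, the ethyl group, the ester group, N6 and C5, so the product has a stereocentre there. Both new bonds belong to the same step, and at the saddle point the reacting atoms form a ring of five atoms. How high does that saddle point stand?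

No structure was relaxed in a solvent: each number there rests on single points at the gas-phase geometries and is set against the gas phase; energies are electronic, at B3LYP-D3(BJ)/def2-SVP, the barrier counted from the complex of the two partners; 0.5 kcal/mol or less counts as about the same. The calculation gives this step a barrier of 22.6 kcal/mol in the gas phase. Acetonitrile lowers the barrier by 0.5 kcal/mol in the conductor-like model and lowers it by 1.3 kcal/mol in SMD: the first counts as about the same as in the gas phase. The bromine stays on C1 from start to end. Toluene lowers the barrier by 0.3 kcal/mol in the conductor-like model and lowers it by 0.8 kcal/mol in SMD: the first counts as about the same as in the gas phase. The ester group stays on C4 from start to end. In the conductor-like model the barrier comes out about the same in acetonitrile and in toluene: 0.2 kcal/mol apart. By charge is meant the IAO charge. The labelled atoms are C4, N6 and N8 of the diazo compound and C5 and C1 of the alkyne: C4-C5 and N8-C1 form, C4-N6 drops to a single bond, and C5-C1 drops to a double bond. Signs aside, the labelled atoms bear 0.23 e less charge at the transition state than at the reactant end of the path. Of every 100 steps computed alike whose labelled atoms bear over 0.10 e less charge, signs aside, at the transition state, acetonitrile in the conductor-like model lowers the barrier in 31, leaves it about the same in 36 and raises it in 33: this step is one of the 36 with about the same barrier; in SMD acetonitrile lowers this step's barrier.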